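The reactant `C/[N:9]=[C:6](\O)[C:8](=[O:7])[NH:1]N` carries two functional carbons side by side. C6 bears a hydroxyl group and is doubly bonded to N9, which in turn carries a methyl group. Its neighbour C8 is a carbonyl carbon, doubly bonded to O7 and singly bonded to N1, and N1 carries one hydrogen and a terminal amino group. In the product `CN(NN)C(O)=C=O` the hydrazine unit has left the carbonyl carbon and sits on the former imine nitrogen. Written with labels, the step is `C/[N:9]=[C:6](\O)[C:8](=[O:7])[NH:1]N>>C[N:9]([C:6](O)=[C:8]=[O:7])[NH:1]N`. One bond forms and one bond breaks as drawn. N1-N9 forms, so the methyl-bearing nitrogen ends with three single bonds, to the methyl carbon, to C6 and to N1. N1-C8 breaks, and C8 is left with two neighbours only, C6 and O7. C6-N9 drops to a single bond, while C8-C6 rises to a double bond, which gives the cumulated carbon-carbon-oxygen unit of the product with the hydroxyl group still on C6. The atoms N1, C8, C6 and N9 are linked in a chain in the reactant, and at the saddle point the reacting atoms form a ring of four atoms.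

The saddle point and the minima on both sides of it were optimised at B3LYP-D3(BJ)/def2-SVP in the gas phase, and each other level enters as single points on these structures. How high is the climb to this saddle point, where does the product end lie, and how much do both numbers move with the level? As a convention for what comes next, unless something else is named, an energy here is an electronic energy at B3LYP-D3(BJ)/def2-SVP in the gas phase, and a barrier is counted from the minimum at the reactant end of the path. At the geometry's own level the calculation gives a barrier of 104.6 kcal/mol in electronic energy above the minimum at the reactant end of the path at B3LYP-D3(BJ)/def2-SVP in the gas phase. The product end lies at a reaction energy of 81.5 kcal/mol in electronic energy between the minima at the two ends of the path at B3LYP-D3(BJ)/def2-SVP in the gas phase. The next level to take differs by the dispersion term alone, and it yields a barrier of 105.3 kcal/mol in electronic energy above the minimum at the reactant end of the path at B3LYP/def2-SVP//B3LYP-D3(BJ)/def2-SVP in the gas phase. For the comparison of these two, at B3LYP-D3(BJ)/def2-SVP, in electronic energy, the D3(BJ) dispersion term moves the barrier, counted from the minimum at the reactant end of the path, by 0.7 kcal/mol, which counts as about the same. The same level puts the two ends apart by a reaction energy of 81.9 kcal/mol in electronic energy between the minima at the two ends of the path at B3LYP/def2-SVP//B3LYP-D3(BJ)/def2-SVP in the gas phase. The remaining level changes both the density functional and the basis set, and its single points come out as a barrier of 106.4 kcal/mol in electronic energy above the minimum at the reactant end of the path at ωB97M-V/def2-TZVP//B3LYP-D3(BJ)/def2-SVP in the gas phase. For the two ends it finds a reaction energy of 80.2 kcal/mol in electronic energy between the minima at the two ends of the path at ωB97M-V/def2-TZVP//B3LYP-D3(BJ)/def2-SVP in the gas phase. As for the shift of the barrier, set against B3LYP-D3(BJ)/def2-SVP, ωB97M-V/def2-TZVP//B3LYP-D3(BJ)/def2-SVP raises the barrier, counted from the minimum at the reactant end of the path, by 1.8 kcal/mol, both in electronic energy in the gas phase.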